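Notes on one step, written for later. The forecaster saw the drawn structures, the bonds that change, the level and the medium, and it saw no number from any calculation. The reaction as drawn: `C[CH:5]=[N+:9]=[N-:2].COC(=O)[CH:4]=[C:8](C)C>>COC(=O)[C@@H:4]1[N:2]=[N:9][C@@H:5](C)[C:8]1(C)C`. The step drawn here, read from left to right, is a 1,3-dipolar cycloaddition of a diazo compound to an alkene. Partner A is `C[CH:5]=[N+:9]=[N-:2]`, which bears N2, C5 and N9, and partner B is `COC(=O)[CH:4]=[C:8](C)C`, which bears C4 and C8.

First, what the drawing alone gives. N9 stands between N2 and C5, with the formal plus charge on N9 and the formal minus charge on N2. C5 carries one methyl group. On the other molecule, C4 bears the ester group, C8 carries two methyl groups, and these two carbons share the double bond. C5-C8 forms and N2-C4 forms. C8-C4 drops to a single bond, and C5-N9 drops to a single bond as well. The product ring holds five atoms: C4, N2, N9, C5 and C8.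

Now the forecast. The forecaster reasoned that C5 was the nucleophilic end of partner A, and that C8 was the electrophilic carbon of partner B. C5 and C8 should therefore pair up in the main frontier interaction. C5-C8 should be the shorter forming bond at the transition state, and N2-C4 should be the longer one. The forecaster thought the methyl groups on C5 and C8 would stretch C5-C8 somewhat. The two methyl groups on C8 should raise the barrier above the complex. Both forming bonds should still be long at the transition state. Both partners should keep most of their starting geometry. The forecaster concluded that this transition state would be early.

Is there an intermediate between the complex and the product? The path runs in one stage, with a single imaginary frequency of 414i cm-1 at its saddle point. The reacting atoms at the transition state form a ring of five atoms, with the carbonyl group on C4 s-cis.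

Next, the geometry of that saddle point. The optimised structure has C5-C8 at 2.17 Å at the transition state, and the forecast of 2.25 Å for C5-C8 is 0.08 Å longer than the calculated value and counts as a hit. The second forming bond appears with N2-C4 at 2.40 Å. The forecast of 2.55 Å for N2-C4 is 0.15 Å longer than the calculated value and counts as a hit. For scale, the path ends with C5-C8 at 1.55 Å at the product end of the path and N2-C4 at 1.50 Å.

How far have the bonds come? The charges are IAO charges and the bond orders are of Wiberg's kind, in the IAO basis, at B3LYP-D3(BJ)/def2-SVP. The computed saddle point carries a bond order of 0.39 for C5-C8 at the transition state and a bond order of 0.24 for N2-C4. Among the bonds already present in the partners, it carries a bond order of 1.24 for C5-N9, a bond order of 1.44 for C8-C4 and a bond order of 2.32 for N9-N2. C5-C8 has made 41% of its change in bond order, and N2-C4 has made 24% of its change in bond order. The two forming bonds have made 33% of their change in bond order on average. The blind forecast that the transition state would be early holds: this is an early transition state. As for the motion across the saddle point, of the stretching of the two forming bonds in the imaginary mode, C5-C8 makes up 69%.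

What about the electrons? The gap from the HOMO of partner A to the LUMO of partner B at B3LYP-D3(BJ)/def2-SVP, 4.6 eV, is smaller than the gap from the HOMO of partner B to the LUMO of partner A at B3LYP-D3(BJ)/def2-SVP, 5.9 eV. Partner A has given up 0.16 e of charge at the transition state, and partner B has taken up 0.16 e of charge at the transition state.

On to the energies. What follows is electronic energy at ωB97M-V/def2-TZVP on geometries from B3LYP-D3(BJ)/def2-SVP in the gas phase wherever nothing else is named, with each barrier counted from the complex of the two partners. The cost of bending the two partners comes first: the electronic distortion energy of partner A at B3LYP-D3(BJ)/def2-SVP in the gas phase, 17.5 kcal/mol, is larger than that of partner B, 12.5 kcal/mol. The 17.5 kcal/mol of electronic energy to distort partner A, the 12.5 kcal/mol of electronic energy to distort partner B and the electronic interaction energy of -19.6 kcal/mol between them add up to the barrier of 10.4 kcal/mol in electronic energy above the separated molecules at B3LYP-D3(BJ)/def2-SVP in the gas phase. For the medium, going from the gas phase to the SMD (solvation model based on density) continuum model of toluene at B3LYP-D3(BJ)/def2-SVP, in electronic energy, moves the barrier, counted from the separated molecules, by 0.5 kcal/mol, which counts as about the same. Over the whole path the calculation arrives at a reaction energy in electronic energy between the minima at the two ends of the path at ωB97M-V/def2-TZVP//B3LYP-D3(BJ)/def2-SVP in the gas phase that comes to -31.0 kcal/mol.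

Then the climb from the complex. One functional in the series yields a 19.6 kcal/mol barrier in electronic energy above the complex of the two partners at ωB97X-D/def2-TZVP//B3LYP-D3(BJ)/def2-SVP in the gas phase. Beside it stands an 18.8 kcal/mol barrier in electronic energy above the complex of the two partners at M06-2X/def2-TZVP//B3LYP-D3(BJ)/def2-SVP in the gas phase. Last comes a 17.8 kcal/mol barrier in electronic energy above the complex of the two partners at ωB97M-V/def2-TZVP//B3LYP-D3(BJ)/def2-SVP in the gas phase. The blind forecast of 14.0 kcal/mol for the barrier in electronic energy above the complex of the two partners at ωB97M-V/def2-TZVP//B3LYP-D3(BJ)/def2-SVP in the gas phase lies 3.8 kcal/mol under the calculated value.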